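`CC(=O)O[C@H:5]1[S:3][CH:9]=[C:7]1C`

Start with the drawing. C5 carries the acetoxy group through its ester oxygen, plus one hydrogen, and it is bonded to S3 and C7. C7 carries a methyl group. C9 carries one hydrogen. The ring has four atoms, one of them sulfur. Here is the whole change: `CC(=O)O[C@H:5]1[S:3][CH:9]=[C:7]1C>>CC(=O)O/[CH:5]=[C:7](\C)[CH:9]=[S:3]`.

The step drawn here, read from left to right, is a four-electron ring opening of a 2H-thiete.

S3-C5 breaks. C7-C5 rises to a double bond, S3-C9 rises to a double bond, and C9-C7 drops to a single bond. On the right the ring is gone, and the acetoxy group stands on a carbon-carbon double bond.

Now my questions. How high is the climb to the saddle point? Is that one number, or does it move when I change the kind of energy, the level or the medium? I fix my reference now.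

The setting, unless another is named: electronic energy, ωB97M-V/def2-TZVP//B3LYP-D3(BJ)/def2-SVP, the gas phase, with a barrier measured from the reactant at its lowest located minimum. The calculation finds a barrier of 22.2 kcal/mol above the reactant at its lowest located minimum, in electronic energy at ωB97M-V/def2-TZVP//B3LYP-D3(BJ)/def2-SVP in the gas phase.

That is my bare electronic number. I go on kind by kind. Zero-point energy comes in next, and the step stands at a barrier of 21.4 kcal/mol above the reactant at its lowest located minimum, in electronic energy with zero-point energy at ωB97M-V/def2-TZVP//B3LYP-D3(BJ)/def2-SVP in the gas phase. The enthalpy of activation is the heat content of the saddle point minus that of the reactant, with zero-point and thermal terms included. In that kind of energy I write down a barrier of 21.2 kcal/mol above the reactant at its lowest located minimum, in enthalpy at ωB97M-V/def2-TZVP//B3LYP-D3(BJ)/def2-SVP in the gas phase. Free energy is next, and the climb comes to a barrier of 21.6 kcal/mol above the reactant at its lowest located minimum, in free energy (harmonic, 1 atm) at ωB97M-V/def2-TZVP//B3LYP-D3(BJ)/def2-SVP in the gas phase. Now the low modes. With their treatment changed, I note a barrier of 21.4 kcal/mol above the reactant at its lowest located minimum, in free energy (low modes after Grimme, 1 atm) at ωB97M-V/def2-TZVP//B3LYP-D3(BJ)/def2-SVP in the gas phase. Then the standard state. The harmonic treatment gives a barrier of 21.6 kcal/mol above the reactant at its lowest located minimum, in free energy (harmonic, 1 M) at ωB97M-V/def2-TZVP//B3LYP-D3(BJ)/def2-SVP in the gas phase. The low-mode treatment gives a barrier of 21.4 kcal/mol above the reactant at its lowest located minimum, in free energy (low modes after Grimme, 1 M) at ωB97M-V/def2-TZVP//B3LYP-D3(BJ)/def2-SVP in the gas phase.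

I put the same question at the geometry's own level. At B3LYP-D3(BJ)/def2-SVP in the gas phase, free energy (harmonic, 1 atm) in place of electronic energy moves the barrier, counted from the reactant at its lowest located minimum, by 0.6 kcal/mol: the two values count as about the same. Next, at B3LYP-D3(BJ)/def2-SVP in the gas phase, free energy (low modes after Grimme, 1 atm) in place of electronic energy moves the barrier, counted from the reactant at its lowest located minimum, by 0.8 kcal/mol: the two values count as about the same. Then, at B3LYP-D3(BJ)/def2-SVP in the gas phase, electronic energy with zero-point energy in place of electronic energy moves the barrier, counted from the reactant at its lowest located minimum, by 0.8 kcal/mol: the two values count as about the same.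

Now the level of theory. I keep the geometries and change the method. Level after level on the same structures (the saddle point and the minima on both sides, from B3LYP-D3(BJ)/def2-SVP), the barrier in electronic energy above the reactant at its lowest located minimum in the gas phase reads 15.5 kcal/mol at B3LYP-D3(BJ)/def2-SVP, 14.9 kcal/mol at B3LYP/6-31G(d), 20.6 kcal/mol at ωB97X-D/def2-SVP, 21.7 kcal/mol at ωB97X-D/def2-TZVP and 22.2 kcal/mol at ωB97M-V/def2-TZVP.

I take each one against the geometry's own level. Set against B3LYP-D3(BJ)/def2-SVP, B3LYP/6-31G(d)//B3LYP-D3(BJ)/def2-SVP moves the barrier, counted from the reactant at its lowest located minimum, by 0.6 kcal/mol: the two values count as about the same; both barriers are in electronic energy in the gas phase. Next, set against B3LYP-D3(BJ)/def2-SVP, ωB97X-D/def2-SVP//B3LYP-D3(BJ)/def2-SVP raises the barrier, counted from the reactant at its lowest located minimum, by 5.1 kcal/mol; both barriers are in electronic energy in the gas phase. Then, set against B3LYP-D3(BJ)/def2-SVP, ωB97X-D/def2-TZVP//B3LYP-D3(BJ)/def2-SVP raises the barrier, counted from the reactant at its lowest located minimum, by 6.2 kcal/mol; both barriers are in electronic energy in the gas phase.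

Now the medium. I take the continuum models one at a time. At B3LYP-D3(BJ)/def2-SVP, in electronic energy, a conductor-like polarizable continuum model of toluene in place of the gas phase moves the barrier, counted from the reactant at its lowest located minimum, by 0.5 kcal/mol: the two values count as about the same. Next, at B3LYP-D3(BJ)/def2-SVP, in electronic energy, the SMD (solvation model based on density) continuum model of toluene in place of the gas phase moves the barrier, counted from the reactant at its lowest located minimum, by 0.6 kcal/mol: the two values count as about the same. Then, at B3LYP-D3(BJ)/def2-SVP, in electronic energy, a conductor-like polarizable continuum model of acetonitrile in place of the gas phase moves the barrier, counted from the reactant at its lowest located minimum, by 1.0 kcal/mol: the two values count as about the same.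

Where does the step lead? The step has a reaction energy of -9.6 kcal/mol between the minima at the two ends of the path, in electronic energy at B3LYP-D3(BJ)/def2-SVP in the gas phase. It also has a reaction energy of -2.1 kcal/mol between the minima at the two ends of the path, in electronic energy at ωB97M-V/def2-TZVP//B3LYP-D3(BJ)/def2-SVP in the gas phase.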